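Question: follow the reaction `Fc1ccc([C:5]#[N+:2][CH2-:7])cc1.CN(C)C(=O)[C:1]#[CH:8]>>CN(C)C(=O)[C:1]1=[CH:8][C:5](c2ccc(F)cc2)=[N:2][CH2:7]1` along its computed path from the reactant end to the product end, and state how high its barrier stands and where its transition state lies.

Answer: the reactant end holds `Fc1ccc([C:5]#[N+:2][CH2-:7])cc1` and `CN(C)C(=O)[C:1]#[CH:8]`. In the nitrile ylide, C5 carries the fluorophenyl ring and is triply bonded to N2, which bears the formal positive charge; N2 is also bonded to C7, the methylene carbon with the formal negative charge. In the alkyne, C1 carries the dimethylamide group, C8 carries a hydrogen, and a triple bond joins the two atoms. The step drawn here, read from left to right, is a 1,3-dipolar cycloaddition of a nitrile ylide to an alkyne.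

The drawn product is `CN(C)C(=O)[C:1]1=[CH:8][C:5](c2ccc(F)cc2)=[N:2][CH2:7]1`, which contains a five-membered ring with one nitrogen in it. Two bonds form: C5-C8 joins the ylide carbon bearing the aryl ring to the hydrogen-bearing carbon of the alkyne, and C7-C1 joins the methylene carbon to the carbon bearing the dimethylamide group. Each of the two new bonds links an atom of the nitrile ylide to an atom of the alkyne. C8-C1 is drawn triple in the alkyne and double in the ring, and C5-N2 is drawn triple in the nitrile ylide and double in the ring.

The path itself comes from the calculation. The level here is B3LYP-D3(BJ)/def2-SVP in the gas phase and the kind of energy electronic energy, save where another is named; a barrier is measured from the complex of the two partners. By bond order is meant the Wiberg bond order in the IAO basis, by charge the IAO charge. Look at C5 and C8, and at C7 and C1: once 2% of the stretch of the path in which the bonds change lies behind, the electronic energy at B3LYP-D3(BJ)/def2-SVP in the gas phase has come to 5.2 kcal/mol above the complex of the two partners; C5-C8 measures 2.65 Å (bond order 0.08), C7-C1 measures 2.98 Å (0.04).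

Where does the transition state lie? The transition state is reached at 29% of the stretch of the path in which the bonds change. How high is the barrier at that point? In the calculation the step has a 7.2 kcal/mol barrier above the complex of the two partners, in electronic energy at B3LYP-D3(BJ)/def2-SVP in the gas phase. Beside it stands an 8.9 kcal/mol barrier above the complex of the two partners, in electronic energy at ωB97M-V/def2-TZVP//B3LYP-D3(BJ)/def2-SVP in the gas phase. What distances and bond orders do C5-C8 and C7-C1 have at that point? Once 29% of the stretch of the path in which the bonds change lies behind, the electronic energy at B3LYP-D3(BJ)/def2-SVP in the gas phase has come to 7.2 kcal/mol above the complex of the two partners; C5-C8 measures 2.35 Å (bond order 0.24), C7-C1 measures 2.66 Å (0.14). How far have the two forming bonds come there by bond order? Early or late is judged here by the bond orders: on average the two forming bonds have come 18% of their way at the transition state (early under 40%, late over 60%), which makes it early; the place on the way, in per cent of the stretch, is a second measure. The path runs in one stage.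

Look once more at the pair C5-C8 and C7-C1: once 99% of the stretch of the path in which the bonds change lies behind, the electronic energy at B3LYP-D3(BJ)/def2-SVP in the gas phase has come to 65.1 kcal/mol below the complex of the two partners; C5-C8 measures 1.60 Å (bond order 1.02), C7-C1 measures 1.58 Å (0.96). The point at 99% of that stretch is not the path's end: its energy stands 22.5 kcal/mol above the minimum at the product end of the path. The step comes out with a -87.6 kcal/mol reaction energy between the minima at the two ends of the path, in electronic energy at B3LYP-D3(BJ)/def2-SVP in the gas phase.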